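`C/[C:2](=[CH:6]/[C:4](C(F)(F)F)=[O:8])[O:3][C:5](=O)c1cccc([N+](=O)[O-])c1`

Look at what is drawn. Both starting materials are enol esters built on the same frame. C2 carries a methyl group and O3, C2 is double-bonded to C6, and C6 is joined to C4, which carries a trifluoromethyl group and the ketone oxygen O8. O3 is bonded to the acyl carbon C5, and C5 holds an aryl ring. That ring is the one change: `C/[C:2](=[CH:6]/[C:4](=[O:8])C(F)(F)F)[O:3][C:5](=O)c1cccc([N+](=O)[O-])c1` has a 3-nitrophenyl group on C5, and `C/[C:2](=[CH:6]/[C:4](=[O:8])C(F)(F)F)[O:3][C:5](=O)c1ccccc1F` has a 2-fluorophenyl group there. In the step, the acyl group moves from O3 to O8. O8-C5 forms and O3-C5 breaks. C2-O3 rises to a double bond and C6-C2 drops to a single bond, while C4-C6 rises to a double bond and O8-C4 drops to a single bond. The varied ring is therefore attached directly to the atom that gains one bond and loses another.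

The forecaster pictured C5 as a tetrahedral carbon at the saddle point with negative charge gathering on its carbonyl oxygen. The forecaster reasoned that the ring on C5 was the one lever between the members. A meta nitro group should make C5 more electrophilic than an ortho fluorine would, and it should carry that charge better. The forecaster concluded that the 3-nitrophenyl member would have the lower barrier, and it guessed a figure for the gap.

Energies are given in electronic energy at ωB97M-V/def2-TZVP//B3LYP-D3(BJ)/def2-SVP in the gas phase, unless something else is named, and a barrier is counted from the reactant at its lowest located minimum. The blind forecast that the 3-nitrophenyl member would have the lower barrier does not hold: the barrier in electronic energy above the reactant at its lowest located minimum at ωB97M-V/def2-TZVP//B3LYP-D3(BJ)/def2-SVP in the gas phase for the 3-nitrophenyl member, 17.6 kcal/mol, is higher than that for the 2-fluorophenyl member, 16.2 kcal/mol. For the size of the gap, the blind forecast of 1.5 kcal/mol for the gap by which the 3-nitrophenyl member would lie below the other, both barriers taken in electronic energy above the reactant at its lowest located minimum at ωB97M-V/def2-TZVP//B3LYP-D3(BJ)/def2-SVP in the gas phase, came out 2.9 kcal/mol too large. From one member to the other, the barrier in electronic energy above the reactant at its lowest located minimum at ωB97M-V/def2-TZVP//B3LYP-D3(BJ)/def2-SVP in the gas phase of the 3-nitrophenyl member lies 1.4 kcal/mol above that of the 2-fluorophenyl member.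

Now the two transition states, and the bonds at C5, where the ring is attached. The charges are IAO charges and the bond orders are of Wiberg's kind, in the IAO basis, at B3LYP-D3(BJ)/def2-SVP. The two members are about the same in the mean share of their change in bond order that the two forming and breaking bonds have made, the charge on O8, the charge on O3, the charge on C5 and the synchronicity, all at the transition state. On the position of the saddle point along the step, the transition state is central in both members.

As for where the step ends, the reaction energy in electronic energy between the separate, relaxed molecules of the two sides at ωB97M-V/def2-TZVP//B3LYP-D3(BJ)/def2-SVP in the gas phase for the 2-fluorophenyl member, 0.3 kcal/mol, and that for the 3-nitrophenyl member, 0.2 kcal/mol, are about the same. A second pair of barriers stands beside these: the barrier in electronic energy above the reactant at its lowest located minimum at B3LYP-D3(BJ)/def2-SVP in the gas phase for the 2-fluorophenyl member, 13.8 kcal/mol, is lower than that for the 3-nitrophenyl member, 15.7 kcal/mol.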